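In `C[Si](C)(C)C[C:5]([N-:9][N+:7]#[C:2]C)=[O:6]>>C[Si](C)(C)C[c:5]1[n:9][n:7][c:2](C)[o:6]1` the bond to be made is C2-O6, and none is to be broken outright: N9-C5, C2-N7 and C5-O6 remain and change their drawn order. As drawn, from left to right, this step is a ring closure of an N-acyl nitrile imine to a 1,3,4-oxadiazole.

The reactant is an open chain with no ring and no net charge. C2 bears a methyl group and has one other neighbour, N7, joined to it by a triple bond; as drawn, C2 has no bond to oxygen. N7 carries the formal positive charge and N9 the formal negative charge, and the two nitrogens are joined by a single bond, drawn alike on both sides of the reaction. C5 is a carbonyl carbon: it holds O6 by a double bond, is joined to N9 by a single bond, and bears a methylene group that carries the trimethylsilyl group, a silicon with three methyl groups. Neither the methyl group on C2 nor the methylene group on C5 has a bond that changes, and no hydrogen moves.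

The reacting stretch runs through five atoms in sequence: O6, C5, N9, N7, C2. Joining its two ends closes a ring. C2-O6 is the new bond. C5-O6 drops to a single bond, N9-C5 rises to a double bond, and C2-N7, triple in the reactant, is a double bond in the product. The product, `C[c:2]1[n:7][n:9][c:5](C[Si](C)(C)C)[o:6]1`, is a neutral five-membered ring of one oxygen, two nitrogens and two carbons, with O6 now bonded to both C2 and C5 and with the formal charges gone.

Both barriers are electronic energies in the gas phase, counted from the reactant at its lowest located minimum, on geometries from B3LYP-D3(BJ)/def2-SVP. This step's barrier is 7.8 kcal/mol at M06-2X/def2-TZVP and 4.6 kcal/mol at ωB97M-V/def2-TZVP: it moves by -3.2 kcal/mol. The 97 steps of its class computed alike show -3.2 kcal/mol in the median for that change, eight of ten between -3.4 kcal/mol and -3.1 kcal/mol: this step lies inside that span. What to allow for on a next step of this class computed alike: 0.2 kcal/mol around the barrier at M06-2X/def2-TZVP with the class's median added, as in eight of ten or more of these steps. For this step too the sum came within the allowance: 4.6 kcal/mol, 0.0 kcal/mol from its barrier at ωB97M-V/def2-TZVP; without the median added the miss is 3.2 kcal/mol; this step is itself among the 97 steps counted.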